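The forecaster thought of the weak nitrogen-oxygen bond the moment this drawing went up: `CC(C)(C)c1cc[c:9](-[c:4]2[n:6][o:5][c:1](=O)[o:2]2)o1>>CC(C)(C)c1cc[c:9]([N:6]=[C:4]=[O:2])o1.O=[C:1]=[O:5]`. The step drawn here, read from left to right, is a loss of carbon dioxide from a dioxazolone to an isocyanate (the Lossen type). Let us read the board slowly before we ask for any number. On the left we have a five-membered ring made of C4, N6, O5, C1 and O2, with a carbonyl oxygen on C1. C4 carries a furan through C9, and that furan bears a tert-butyl group on the other carbon next to its ring oxygen. On the right we have the furan attached to nitrogen, in an isocyanate, and a separate molecule of carbon dioxide. Matching the labels, we see three drawn bonds break, C9-C4, N6-O5 and C1-O2, and one form, C9-N6. So the furan has to travel from carbon to nitrogen.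

The forecaster reasoned that the furyl group would slide across while the ring came apart. It argued that the ipso carbon C9 could bridge between C4 and N6. It thought an electron-rich furan would donate into the nitrogen as N6-O5 stretched. The forecaster expected the tert-butyl group to add a little more donation. It judged that this migrant should give a lower barrier than an alkyl group would. At the transition state N6-O5 should be stretched past its resting length and still be unbroken. The forecaster expected the new bond from C9 to N6 to be still long in that bridging geometry. The forecaster concluded that one bond partly broken, one partly formed and a third barely started should make a central transition state.

Now we let the calculation speak, one bond at a time, beginning with the nitrogen-oxygen bond of the ring. The reactant has N6-O5 measuring 1.41 Å at the reactant end of the path, and the optimised transition state has N6-O5 measuring 1.95 Å at the transition state. The forecast of 1.85 Å for N6-O5 turned out 0.10 Å too short, which counts as a hit.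

We move to the bond that has to form. The isocyanate carries C9-N6 measuring 1.37 Å at the product end of the path, and the transition state has C9-N6 measuring 2.08 Å at the transition state. The forecast of 2.10 Å for C9-N6 turned out 0.02 Å too long, which counts as a hit.

Two drawn bonds remain on our list. The reactant offers C9-C4 measuring 1.44 Å at the reactant end of the path and C1-O2 measuring 1.38 Å. The computed transition state has C9-C4 measuring 1.49 Å at the transition state and C1-O2 measuring 1.96 Å.

Let us now turn from distances to bond orders and charges. By bond order is meant the Wiberg bond order in the IAO basis, by charge the IAO charge, at B3LYP-D3(BJ)/def2-SVP. The transition state has N6-O5 with a bond order of 0.35 at the transition state, C1-O2 with a bond order of 0.30 and C9-N6 with a bond order of 0.22. Set the old carbon-carbon bond beside the ring bond: the bond order of N6-O5 at the transition state, 0.35, is smaller than that of C9-C4, 0.90. Two more bonds belong on the board, C4-O2 and O5-C1, each drawn single in the ring on the left and double on the right. Here the transition state shows C4-O2 with a bond order of 1.43 at the transition state and O5-C1 with a bond order of 1.62.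

Each of the oxygens O2 and O5 loses a ring bond in the drawing. The reactant has a charge of -0.29 e on O2 at the reactant end of the path and a charge of -0.21 e on O5. The transition state has a charge of -0.44 e on O2 at the transition state and a charge of -0.33 e on O5.

How far has each bond travelled along its own change? N6-O5 has made 65% of its change in bond order, and C1-O2 has made 70% of its change in bond order. C1-O2 and N6-O5 are about equally far along at the transition state, and along the path C1-O2 and N6-O5 change together. For the pair of bonds at the migrating carbon, C9-N6 has made 19% of its change in bond order at the transition state, and C9-C4 has made 18% of its change in bond order. Across the two pairs, along the path C9-N6 lags behind N6-O5, and along the path C9-C4 lags behind N6-O5. On average the four forming and breaking bonds stand at 43% of their change in bond order at the transition state. The blind forecast that the transition state would be central holds: the saddle point is central. The path has a single stage.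

Energies are the last thing on the board. What follows is electronic energy at ωB97M-V/def2-TZVP on geometries from B3LYP-D3(BJ)/def2-SVP in the gas phase, with each barrier counted from the minimum at the reactant end of the path, wherever nothing else is named. For the whole step we have a reaction energy of -42.3 kcal/mol at ωB97M-V/def2-TZVP//B3LYP-D3(BJ)/def2-SVP in the gas phase, in electronic energy, between the minima at the two ends of the path. Let us see what a continuum medium does to the climb. At B3LYP-D3(BJ)/def2-SVP, in electronic energy, the SMD (solvation model based on density) continuum model of acetonitrile in place of the gas phase lowers the barrier, counted from the reactant at its lowest located minimum, by 1.4 kcal/mol. At B3LYP-D3(BJ)/def2-SVP, in electronic energy, the SMD (solvation model based on density) continuum model of toluene in place of the gas phase moves the barrier, counted from the reactant at its lowest located minimum, by 0.7 kcal/mol: the two values count as about the same. Finally we compare functionals for the saddle point and its two minima. With the saddle point and the minima on both sides kept as optimised at B3LYP-D3(BJ)/def2-SVP, the barrier in electronic energy above the minimum at the reactant end of the path in the gas phase comes to 38.9 kcal/mol at B3LYP-D3(BJ)/def2-SVP, 37.5 kcal/mol at B3LYP-D3(BJ)/6-31G(d), 43.1 kcal/mol at PBE0-D3(BJ)/def2-TZVP, 46.6 kcal/mol at ωB97X-D/def2-SVP and 42.6 kcal/mol at ωB97M-V/def2-TZVP. The blind forecast of 27.0 kcal/mol for the barrier in electronic energy above the minimum at the reactant end of the path at ωB97M-V/def2-TZVP//B3LYP-D3(BJ)/def2-SVP in the gas phase turned out 15.6 kcal/mol too low.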